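The question: for the step `CC[CH:2]=[N+:4]=[N-:7].C[C:6]#[C:9]c1ccccn1>>CC[C@@H:2]1[N:4]=[N:7][C:6](C)=[C:9]1c1ccccn1`, how high is the barrier at each level of theory applied to it, and how far does each value lie from the value at the level of the geometry?

The ring in which the bonds change runs through C2, N4, N7, C6 and C9, five reacting atoms at the saddle point. On the left, C2 carries the ethyl group and a hydrogen and stands at the end of the diazo chain of C2, N4 and N7. C6 carries the methyl group, C9 carries the pyridine ring, and these two carbons share the triple bond. Two bonds form, C2-C9 and N7-C6. C2-N4 drops to a single bond, and C9-C6 drops to a double bond. The product as drawn is a five-membered ring with a nitrogen-nitrogen double bond and a carbon-carbon double bond, and its saturated ring carbon bears the ethyl group.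

The step drawn here, read from left to right, is a 1,3-dipolar cycloaddition of a diazo compound to an alkyne.

The saddle point and the minima on both sides were optimised at B3LYP-D3(BJ)/def2-SVP, and every other level here is a single point on those geometries. What barrier does each level give, and what reaction energy?

The level is B3LYP-D3(BJ)/def2-SVP in the gas phase, the energies are given in electronic energy and a barrier is counted from the separated molecules, unless something else is named. The level of the optimisation assigns the step a barrier of 8.1 kcal/mol at B3LYP-D3(BJ)/def2-SVP in the gas phase, in electronic energy, above the separated molecules. The series of single points opens with a barrier of 15.3 kcal/mol at B3LYP/6-31G(d)//B3LYP-D3(BJ)/def2-SVP in the gas phase, in electronic energy, above the separated molecules. The next single point gives a barrier of 11.3 kcal/mol at B3LYP-D3(BJ)/def2-TZVP//B3LYP-D3(BJ)/def2-SVP in the gas phase, in electronic energy, above the separated molecules. The series then turns to another functional, with a barrier of 10.2 kcal/mol at PBE0-D3(BJ)/def2-TZVP//B3LYP-D3(BJ)/def2-SVP in the gas phase, in electronic energy, above the separated molecules. The last functional appears twice, with a barrier of 11.3 kcal/mol at ωB97X-D/def2-SVP//B3LYP-D3(BJ)/def2-SVP in the gas phase, in electronic energy, above the separated molecules in one basis set and a barrier of 14.6 kcal/mol at ωB97X-D/def2-TZVP//B3LYP-D3(BJ)/def2-SVP in the gas phase, in electronic energy, above the separated molecules in the other.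

Now the reaction energies, level by level. The level of the optimisation assigns the step a -59.6 kcal/mol reaction energy at B3LYP-D3(BJ)/def2-SVP in the gas phase, in electronic energy, between the separate, relaxed molecules of the two sides. The single points open with a -52.7 kcal/mol reaction energy at B3LYP/6-31G(d)//B3LYP-D3(BJ)/def2-SVP in the gas phase, in electronic energy, between the separate, relaxed molecules of the two sides, and next stands a -53.7 kcal/mol reaction energy at B3LYP-D3(BJ)/def2-TZVP//B3LYP-D3(BJ)/def2-SVP in the gas phase, in electronic energy, between the separate, relaxed molecules of the two sides. Then comes a -63.7 kcal/mol reaction energy at PBE0-D3(BJ)/def2-TZVP//B3LYP-D3(BJ)/def2-SVP in the gas phase, in electronic energy, between the separate, relaxed molecules of the two sides. The remaining two are a -65.5 kcal/mol reaction energy at ωB97X-D/def2-SVP//B3LYP-D3(BJ)/def2-SVP in the gas phase, in electronic energy, between the separate, relaxed molecules of the two sides and a -60.0 kcal/mol reaction energy at ωB97X-D/def2-TZVP//B3LYP-D3(BJ)/def2-SVP in the gas phase, in electronic energy, between the separate, relaxed molecules of the two sides.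

How far does each barrier lie from the value at the level of the optimisation? Taking the levels in the same order, in electronic energy in the gas phase, the change from B3LYP-D3(BJ)/def2-SVP to B3LYP/6-31G(d)//B3LYP-D3(BJ)/def2-SVP raises the barrier, counted from the separated molecules, by 7.2 kcal/mol. For the next single point, in electronic energy in the gas phase, the change from B3LYP-D3(BJ)/def2-SVP to B3LYP-D3(BJ)/def2-TZVP//B3LYP-D3(BJ)/def2-SVP raises the barrier, counted from the separated molecules, by 3.2 kcal/mol. With the second functional of the series, in electronic energy in the gas phase, the change from B3LYP-D3(BJ)/def2-SVP to PBE0-D3(BJ)/def2-TZVP//B3LYP-D3(BJ)/def2-SVP raises the barrier, counted from the separated molecules, by 2.1 kcal/mol. With the third, in its one basis set, in electronic energy in the gas phase, the change from B3LYP-D3(BJ)/def2-SVP to ωB97X-D/def2-SVP//B3LYP-D3(BJ)/def2-SVP raises the barrier, counted from the separated molecules, by 3.2 kcal/mol. In its other basis set, in electronic energy in the gas phase, the change from B3LYP-D3(BJ)/def2-SVP to ωB97X-D/def2-TZVP//B3LYP-D3(BJ)/def2-SVP raises the barrier, counted from the separated molecules, by 6.5 kcal/mol.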